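Which bonds, named by their labels, have to be made and broken in `C[C:2]#[N+:7][N-:1]/[C:9](C)=[N:5]/c1cccnc1>>C[c:2]1[n:7][n:1][c:9](C)[n:5]1-c1cccnc1`? The step drawn here, read from left to right, is a ring closure of an N-imidoyl nitrile imine to a 4H-1,2,4-triazole. You make one new bond, C2-N5, and you break none. What does the reactant bring to that bond? C2 carries a methyl group and a triple bond to N7. N7 bears the formal positive charge and N1 the formal negative charge. From N1 a single bond runs to C9, which carries the second methyl group and a double bond to N5. N5, the other end of the new bond, bears a pyridyl group, whose point of attachment lies one ring carbon away from the pyridine nitrogen. And the product? C2-N5 closes a five-membered ring of C2, N7, N1, C9 and N5, and the formal charges are gone. In that ring C2-N7 is drawn as a double bond, N1-C9 rises to a double bond and C9-N5 drops to a single bond. Geometries from B3LYP-D3(BJ)/def2-SVP; on them electronic energies in the gas phase, barriers from the reactant at its lowest located minimum. -1.1 kcal/mol: by so much this step's barrier moves from B3LYP-D3(BJ)/def2-SVP, 5.3 kcal/mol, to ωB97M-V/def2-TZVP, 4.2 kcal/mol. That move has a median of -1.1 kcal/mol in its class (65 steps computed alike) and runs from -1.8 kcal/mol to -0.8 kcal/mol in eight of ten: this step lies inside that span. The class's median added to the barrier at B3LYP-D3(BJ)/def2-SVP estimates the barrier at ωB97M-V/def2-TZVP for a next step computed alike, 0.7 kcal/mol being the allowance: it held in eight of ten or more of these steps. The bare distance between this step's two barriers is 1.1 kcal/mol; the sum with the median is 4.2 kcal/mol, 0.0 kcal/mol the distance left: within the allowance. This step is one of the 65 steps counted.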